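The forecaster could see the structures, the bonds that change and what was asked. It could see no number from the calculation. The step is drawn as `c1cc(cc2nccc(c21)NCCNC(N/N=C(C)/[CH:4]=[C:6](/[O:9][CH2:3][CH:8]=[CH2:5])c1ccc(c(Cl)c1)Cl)=S)Cl>>c1nc2cc(Cl)ccc2c(NCCNC(=S)N/N=C(\C)[C@H:4]([C:6](c2cc(Cl)c(Cl)cc2)=[O:9])[CH2:5][CH:8]=[CH2:3])c1`. The step is a Claisen rearrangement of an allyl enol ether.

In the reactant C4 and C6 are joined by a double bond. C6 bears the dichlorophenyl group and O9, and O9 carries the allyl chain C3, C8, C5, whose double bond is C5-C8. C4 carries a carbon with a methyl group and a double bond to nitrogen, and the long tail runs on from that nitrogen. In the product C5-C4 is a new bond and C3-O9 is lost. O9-C6 and C8-C3 each rise to a double bond, while C6-C4 and C5-C8 each drop to a single bond.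

How high should the barrier be, and how long should the two drawn bonds be at the transition state? The forecaster reasoned from the parent reaction and expected a barrier somewhat below the parent value. The forecaster expected the dichlorophenyl group on C6 to lower the barrier and to lengthen the changing bonds. It reasoned that the conjugated hydrazone group on C4 would offset part of that gain. It also reasoned that the substituent on C4 would favour a somewhat longer C5-C4 distance. The forecaster pictured a dissociative transition state in which C3-O9 would be stretched and C5-C4 would be long.

How high is the barrier in the calculation? Coordinates and energies come from the neural network potential OrbMol v2. Barriers start from the path's first minimum, as gas-phase electronic energy. This step has a barrier that comes to 32.9 kcal/mol. The blind forecast of 26.0 kcal/mol for the barrier lies 6.9 kcal/mol under the calculated value. The step also has a reaction energy that comes to -12.0 kcal/mol between the path's two minima. The path started from a single initial conformer.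

How much bonding do the changing bonds carry at the saddle point? The bond orders are Wiberg's, by GFN2-xTB. The computation finds a bond order of 0.31 for C5-C4 in the transition structure and a bond order of 0.41 for C3-O9. The vinyl part of the chain carries a bond order of 1.37 for C6-C4 and a bond order of 1.40 for O9-C6. The allyl part carries a bond order of 1.39 for C8-C3 and a bond order of 1.54 for C5-C8.

And the lengths of the two drawn bonds? For the new bond, the optimised structures have a C5-C4 length of 1.54 Å at the path's end and C5-C4 measuring 2.26 Å at the transition state. The guess of 2.32 Å for C5-C4 is 0.06 Å longer than the calculated value. For the bond that breaks, they have C3-O9 at 1.43 Å at the reactant end of the path and C3-O9 measuring 1.94 Å at the saddle point. The guess of 2.00 Å for C3-O9 is 0.06 Å longer than the calculated value. The potential imitates ωB97M-V/def2-TZVPD. A shift fitted to DFT on like steps lowered the energy of the saddle point by three tenths of a kcal/mol.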